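Trust nothing but the drawing to begin with: `C[C:5](c1ccccc1Cl)=[CH2:10].C[C:7](=[O:2])[O:8][OH:6]>>C[C@:5]1(c2ccccc2Cl)[CH2:10][O:6]1.C[C:7]([OH:2])=[O:8]`. As drawn, from left to right, this step is an epoxidation of an alkene by a peracid (the Prilezhaev reaction).

What sits on the reacting atoms? C5 carries a methyl group and a benzene ring, and chlorine stands on the ring carbon next to the one joined to C5. C10, at the other end of the double bond, is a methylene end. In the peracid, C7 carries a methyl group and O2 as its carbonyl oxygen. From C7 the chain runs through O8 to O6, and O6 holds H6.

On the right of the arrow stands `C[C@:5]1(c2ccccc2Cl)[CH2:10][O:6]1`, a molecule with a three-membered ring that contains oxygen, and beside it stands `C[C:7](=[O:8])[OH:2]`. Comparing the two sides settles which bonds have to change. C10-O6 and C5-O6 form. O6-O8 breaks, O6-H6 breaks, and H6-O2 forms. C10-C5 drops to a single bond, O8-C7 rises to a double bond, and C7-O2 drops to a single bond. Four of the bonds that form or break end on O6, so that atom deserves the closest scrutiny.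

A drawing holds no energy and no distance, so it can take a sceptic no further. The calculation has to supply them, and its terms need stating. Bond orders are Wiberg bond orders in the IAO basis. Unless the sentence names something else, read every energy as electronic energy at B3LYP-D3(BJ)/def2-SVP in the gas phase and every barrier as measured from the complex of the two partners.

What are the distances around O6 at a point on the climb? At 23% of the stretch of the path in which the bonds change, the electronic energy at B3LYP-D3(BJ)/def2-SVP in the gas phase is 17.1 kcal/mol above the complex of the two partners, with C10-O6 at 2.20 Å (bond order 0.18), C5-O6 at 2.27 Å (0.14), H6-O2 at 1.67 Å (0.13), O6-H6 at 1.00 Å (0.73), O6-O8 at 1.69 Å (0.71).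

Where does the transition state lie? The transition state comes at 39% of the stretch of the path in which the bonds change.

How high does it stand? The calculation finds a barrier that comes to 19.4 kcal/mol in electronic energy above the complex of the two partners at B3LYP-D3(BJ)/def2-SVP in the gas phase. Right beside it stands a barrier that comes to 28.1 kcal/mol in electronic energy above the complex of the two partners at ωB97M-V/def2-TZVP//B3LYP-D3(BJ)/def2-SVP in the gas phase.

How far have the forming and breaking bonds come at that saddle point? Early or late is judged here by the bond orders: on average the several forming and breaking bonds have come 28% of their way at the transition state (early under 40%, late over 60%), which makes it early; the place on the way, in per cent of the stretch, is a second measure.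

Do the bonds change together, or one after the other? Along the path O6-O8 changes before C5-O6, and along the path C10-O6 changes before H6-O2.

And do O6-H6 and H6-O2, the two bonds that share H6, keep pace with each other? Along the path H6-O2 and O6-H6 change together. Along the path the bonds change in one stage.

Where does H6 stand at the far side of the stretch, and what remains of O6-O8 there? At 98% of the stretch of the path in which the bonds change, the electronic energy at B3LYP-D3(BJ)/def2-SVP in the gas phase is 27.9 kcal/mol below the complex of the two partners, with C10-O6 at 1.50 Å (bond order 0.91), C5-O6 at 1.68 Å (0.78), H6-O2 at 1.01 Å (0.70), O6-H6 at 1.61 Å (0.16), O6-O8 at 2.33 Å (0.02).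

At 98% of that stretch the path is not yet at its end: the energy there lies 27.3 kcal/mol above the minimum at the product end of the path. For the step as a whole, the calculation has a reaction energy of -55.2 kcal/mol in electronic energy between the minima at the two ends of the path at B3LYP-D3(BJ)/def2-SVP in the gas phase.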